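Groups first, straight off the drawing: `[CH2:8]=[N+:4]=[N-:5].c1cncc(C[C:2]#[CH:7])c1>>c1cncc(C[C:2]2=[CH:7][CH2:8][N:4]=[N:5]2)c1`. Diazomethane is the dipole here. C8 is a bare methylene end with two hydrogens and no substituent, bonded to N4, which bears the formal plus charge; N5, the outer nitrogen, bears the formal minus charge and has nothing else on it. The other molecule is a terminal alkyne: C7 carries one hydrogen, and C2 carries a methylene group that links it to a pyridine ring, at the ring carbon two atoms along from the ring nitrogen. The pyridine ring sits one carbon away from C2 and two away from C7. Note to self: keep the ends straight. C8-C7 forms between the methylene end of the dipole and the hydrogen-bearing alkyne carbon, and in the same step N5-C2 forms between the outer nitrogen and the substituted alkyne carbon. C8-N4 drops to a single bond and C7-C2 drops to a double bond. New in the product is a ring of five atoms: C8 now bears two hydrogens and two ring neighbours, and N4 and N5 carry no formal charge. Of this reaction's class 31 reactions are computed by us and summarised on a card (the numbers of one class's reactions, counted together); each is, as drawn, a 1,3-dipolar cycloaddition of a diazo compound to an alkyne; without exception they pair a diazo compound with a terminal alkyne; for each the path counted is the one that bonds the substituted carbon of the alkyne to the nitrogen end of the dipole. At ωB97M-V/def2-TZVP//B3LYP-D3(BJ)/def2-SVP in the gas phase, all energies are electronic; a barrier counts from the separated molecules. With 15.5 kcal/mol as their median, eight of ten of the card's barriers fall between 10.4 kcal/mol and 18.7 kcal/mol. For a member left out, the estimate by the others' median lies 2.5 kcal/mol from its calculated barrier on the mean; it comes within two kcal/mol for 55% of the members. Estimated from the other members alone, this reaction's barrier is 15.4 kcal/mol. This reaction's barrier from the calculation itself is 16.5 kcal/mol. This barrier lies inside the span in which eight of ten of the card's barriers lie. At 1.1 kcal/mol too low, the estimate's miss is smaller than the card's mean error of 2.5 kcal/mol. At the saddle point, the card has C8-C7 between 2.17 Å and 2.25 Å in eight of ten reactions and estimates 2.22 Å; calculated: 2.23 Å; the card has N5-C2 between 2.26 Å and 2.41 Å in eight of ten reactions and estimates 2.34 Å; calculated: 2.38 Å.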